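The labelled structures of the step are `CO[c:2]1[cH:1][cH:5]o[cH:7]1.Fc1cccc([CH:4]=[O:3])c1>>CO[C:2]1=[CH:1][C@@H:5]2O[C@H:7]1[C@@H:4](c1cccc(F)c1)[O:3]2`. The five-membered ring on the left carries a methoxy group on C2, and C1 beside it bears a hydrogen. The ring oxygen joins C5 and C7. C7 therefore stands next to the methoxy-bearing C2, while C5 stands next to C1, and each of these two ring ends bears one hydrogen. The partner is an aldehyde: C4 holds a hydrogen, the double bond to O3 and a fluorophenyl ring, with the fluorine meta to the aldehyde group. As drawn, from left to right, this step is a hetero-Diels-Alder reaction of a diene with a heterodienophile.

Read from the drawing, two bonds form: C7-C4 and C5-O3. C4-O3 drops to a single bond, C7-C2 and C1-C5 drop to single bonds, and C2-C1 rises to a double bond, so the methoxy group ends up on a carbon of that new double bond. In the product, C5 carries two oxygens, the ring oxygen and O3, and C4 carries O3, C7 and the fluorophenyl ring. The reacting atoms form a ring of six atoms at the transition state, which is exo.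

How high does that saddle point lie? What value does its height take when the same structures are evaluated at other levels? And what happens to it in a continuum medium? What follows is electronic energy at ωB97M-V/def2-TZVP on geometries from B3LYP-D3(BJ)/def2-SVP in the gas phase, with each barrier counted from the separated molecules, wherever nothing else is named. The calculation arrives at a barrier that comes to 19.6 kcal/mol in electronic energy above the separated molecules at ωB97M-V/def2-TZVP//B3LYP-D3(BJ)/def2-SVP in the gas phase. The other levels come next, on unchanged geometries. One set of structures, the saddle point and the minima on both sides as optimised at B3LYP-D3(BJ)/def2-SVP, gives a barrier in electronic energy above the separated molecules in the gas phase of 19.4 kcal/mol at B3LYP-D3(BJ)/def2-SVP, 18.0 kcal/mol at B3LYP-D3(BJ)/6-31G(d), 21.1 kcal/mol at M06-2X/def2-TZVP and 19.6 kcal/mol at ωB97M-V/def2-TZVP. Among the shifts on these geometries, with B3LYP-D3(BJ)/def2-SVP as the reference, B3LYP-D3(BJ)/6-31G(d)//B3LYP-D3(BJ)/def2-SVP gives a barrier, counted from the separated molecules, that is 1.4 kcal/mol lower, in electronic energy in the gas phase. Likewise, with B3LYP-D3(BJ)/def2-SVP as the reference, M06-2X/def2-TZVP//B3LYP-D3(BJ)/def2-SVP gives a barrier, counted from the separated molecules, that is 1.7 kcal/mol higher, in electronic energy in the gas phase.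

Continuum media come last. One solvent appears under two models. The barrier, counted from the separated molecules, moves by 0.7 kcal/mol on the way from the gas phase into a conductor-like polarizable continuum model of acetonitrile, at B3LYP-D3(BJ)/def2-SVP, in electronic energy: the two values count as about the same; the barrier, counted from the separated molecules, falls by 1.1 kcal/mol on the way from the gas phase into the SMD (solvation model based on density) continuum model of acetonitrile, at B3LYP-D3(BJ)/def2-SVP, in electronic energy. The other solvent appears under the same two models. The barrier, counted from the separated molecules, moves by 0.4 kcal/mol on the way from the gas phase into a conductor-like polarizable continuum model of toluene, at B3LYP-D3(BJ)/def2-SVP, in electronic energy: the two values count as about the same; the barrier, counted from the separated molecules, moves by 0.3 kcal/mol on the way from the gas phase into the SMD (solvation model based on density) continuum model of toluene, at B3LYP-D3(BJ)/def2-SVP, in electronic energy: the two values count as about the same.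

What separates the two ends of the path? The step has a reaction energy that comes to 0.6 kcal/mol in electronic energy between the minima at the two ends of the path at ωB97M-V/def2-TZVP//B3LYP-D3(BJ)/def2-SVP in the gas phase. It also has a reaction energy that comes to 8.3 kcal/mol in electronic energy between the minima at the two ends of the path at B3LYP-D3(BJ)/def2-SVP in the gas phase.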